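The forecaster could see the structures, the bonds that change, the level and the medium; it could see none of the calculation's numbers. Start with what is drawn, as anyone at the hood would. Partner A is `N[CH2:3][CH:9](O)[OH:2]`, which bears O2, C3, H2 and C9, and partner B is `[H]/[N:5]=[CH:8]\N`, which bears N5 and C8. C9 in partner A carries two hydroxyl groups and is joined to C3. O2-H2 is one of those hydroxyl groups. C3 is a methylene end with an amino group on it. In partner B, C8 carries an amino group and a double bond to N5. The products are `[O:2]=[CH:9]O` and `N[CH2:3][CH:8](N)[NH2:5]`. Reading across, C3-C8 forms and H2-N5 forms, while C9-C3 breaks and O2-H2 breaks. C9-O2 rises to a double bond and C8-N5 drops to a single bond. The six atoms C3, C9, O2, H2, N5 and C8 make up the ring of the transition state.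

The forecaster pictured one concerted shift around that ring. It reasoned that making the carbonyl at C9 would drive the step. The forecaster reasoned that C3 would take on carbanion character as C9-C3 stretched. It reasoned that the amino group next to C3 would not support that charge. The forecaster judged C8 a poor electrophile, mistakenly taking both its nitrogens to donate into it, when in partner B as drawn only the amino nitrogen does. The forecaster argued that both points would push the barrier up. The forecaster expected the new carbonyl and the new H2-N5 bond to roughly balance the lost carbon-nitrogen double bond. It assumed synchronous bond changes, and it expected a central transition state. The forecaster expected a stretched C9-C3 there and H2 roughly midway between O2 and N5. It guessed a value for the barrier and lengths for those two bonds.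

Now the calculation. What follows is electronic energy at M06-2X/def2-TZVP on geometries from B3LYP-D3(BJ)/def2-SVP in the gas phase wherever nothing else is named, with each barrier counted from the complex of the two partners. The climb comes first. The barrier in electronic energy above the complex of the two partners in the gas phase, always with the saddle point and the minima on both sides as optimised at B3LYP-D3(BJ)/def2-SVP, comes to 55.2 kcal/mol at B3LYP-D3(BJ)/def2-SVP, 62.0 kcal/mol at ωB97M-V/def2-TZVP and 62.4 kcal/mol at M06-2X/def2-TZVP. The blind forecast of 40.0 kcal/mol for the barrier in electronic energy above the complex of the two partners at M06-2X/def2-TZVP//B3LYP-D3(BJ)/def2-SVP in the gas phase was 22.4 kcal/mol too low. Getting each partner into its saddle-point shape costs energy, and the electronic distortion energy of partner A at B3LYP-D3(BJ)/def2-SVP in the gas phase, 146.8 kcal/mol, is larger than that of partner B, 12.0 kcal/mol. Opposite that cost stands an electronic interaction energy of -115.0 kcal/mol between the two distorted partners at the transition state at B3LYP-D3(BJ)/def2-SVP in the gas phase.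

Next comes the geometry of the saddle point. The carbon-carbon bond on its way out starts with C9-C3 at 1.53 Å at the reactant end of the path, and the optimised structure has C9-C3 at 2.31 Å at the transition state. The forecast of 2.15 Å for C9-C3 was 0.16 Å too short. The bond from O2 to its hydrogen shows O2-H2 at 0.98 Å at the reactant end of the path, and then O2-H2 at 1.68 Å at the transition state. The forecast of 1.25 Å for O2-H2 was 0.43 Å too short. On the receiving side of the hydrogen, the structure has H2-N5 at 1.04 Å, set beside H2-N5 at 1.03 Å at the product end of the path. The new carbon-carbon contact shows C3-C8 at 2.44 Å at the transition state, set beside C3-C8 at 1.54 Å at the product end of the path.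

Lengths alone make poor yardsticks across different bonds, so a second measure helps here. By bond order is meant the Wiberg bond order in the IAO basis, by charge the IAO charge, at B3LYP-D3(BJ)/def2-SVP. Around the ring the calculation finds a C9-O2 bond order of 1.54 at the transition state and a C8-N5 bond order of 1.37. How far has each of the four forming and breaking bonds come? O2-H2 stands at 85% of its change in bond order, and H2-N5 stands at 85% of its change in bond order. C9-C3 stands at 63% of its change in bond order, and C3-C8 stands at 28% of its change in bond order. The forecaster's assumption of synchronous bond changes does not hold: the hydrogen transfer runs well ahead of C3-C8 formation. The four forming and breaking bonds have made 65% of their change in bond order on average. The blind forecast that the transition state would be central does not hold: the saddle point is late.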